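The forecaster saw two drawn molecules, the product, the list of bonds that change, and the method to be used; no geometry, energy or orbital of the calculation was before it. The reaction as given is `Cl[C:6]#[N+:2][O-:1].C[C:8]1=[CH:5]CCCC1=O>>C[C@:8]12C(=O)CCC[C@H:5]1[O:1][N:2]=[C:6]2Cl`. To fix the names, partner A is `[O-:1][N+:2]#[C:6]Cl`, which bears O1, N2 and C6, and partner B is `C[C:8]1=[CH:5]CCCC1=O`, which bears C5 and C8. Partner A is a linear three-atom unit with a formal negative charge on O1, a formal positive charge on N2, and a chlorine on C6. Partner B is a six-membered ring ketone whose ring double bond C8-C5 stands next to the carbonyl group; C8 carries the methyl group and C5 carries a hydrogen. In the product C6-C8 forms and O1-C5 forms, so a five-membered ring is fused onto the six-membered one, and C8 ends up with four carbon neighbours.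

From these drawings the forecaster reasoned that the chlorine should pull electron density out of the three-atom unit and bring down its empty orbital. It reasoned that the leading orbital contact would then run from the filled orbital of the ring double bond to that empty orbital, and that this should make the carbon-carbon contact the tighter of the two. The forecaster argued that the methyl group and the developing quaternary centre should stretch that same contact again somewhat. The oxygen contact was expected to be the looser one, since to the forecaster oxygen bonds would close late and the carbon receiving it would be a poor nucleophile. On the energy, the forecaster thought that conjugation with the carbonyl group should make the ring alkene a sluggish partner, and that the methyl group should add to the cost. The forecaster judged that the saddle point would sit centrally, with both contacts expected to be still open while the alkene carbons would already be bending.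

Geometry comes before energy in what follows. At the optimised saddle point the reacting atoms form a ring of five atoms, and the path has a single stage. The carbon-carbon contact appears as C6-C8 at 2.31 Å at the transition state, to be read against C6-C8 at 1.52 Å at the product end of the path. The blind forecast of 2.20 Å for C6-C8 at the transition state came out 0.11 Å too short, which counts as a hit. For the oxygen contact the same structure has O1-C5 at 2.32 Å, which goes to O1-C5 at 1.46 Å at the product end of the path. On that distance, the blind forecast of 2.30 Å for O1-C5 at the transition state came out 0.02 Å too short, which counts as a hit.

Lengths alone leave open how much bonding is present, and here a convention is needed: the bond orders are of Wiberg's kind, in the IAO basis and the charges are IAO charges, at B3LYP-D3(BJ)/def2-SVP. For the two new contacts, the bond order of C6-C8 at the transition state, 0.22, and that of O1-C5, 0.21, are about the same. The bonds inside the partners show a bond order of 2.06 for C6-N2 at the transition state, a bond order of 1.39 for O1-N2 and a bond order of 1.54 for C8-C5. In terms of progress, on average the two forming bonds stand at 23% of their change in bond order, and the analysis assigns a synchronicity of 1.00 at the transition state. Regarding the location of the saddle point along the path, the blind forecast that the transition state would be central does not hold: this is an early transition state.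

The orbital question can also be put to the computed frontier levels: the gap from the HOMO of partner B to the LUMO of partner A at B3LYP-D3(BJ)/def2-SVP, 6.2 eV, is larger than the gap from the HOMO of partner A to the LUMO of partner B at B3LYP-D3(BJ)/def2-SVP, 5.8 eV. Judged by these gaps alone, the forecast that the leading orbital contact would run from partner B to partner A does not hold at this level. The flow of charge between the fragments is stated directly, in that partner A has taken up 0.04 e of charge at the transition state.

Energies come next, and their convention is this: the level is ωB97M-V/def2-TZVP//B3LYP-D3(BJ)/def2-SVP in the gas phase and the energies are given in electronic energy, unless something else is named; a barrier is counted from the separated molecules. A decomposition is available at the level of the geometry, where the 15.2 kcal/mol of electronic energy to distort partner A, the 4.1 kcal/mol of electronic energy to distort partner B and the electronic interaction energy of -16.6 kcal/mol between them add up to the barrier of 2.7 kcal/mol in electronic energy above the separated molecules at B3LYP-D3(BJ)/def2-SVP in the gas phase. For the whole reaction the calculation finds a -56.2 kcal/mol reaction energy in electronic energy between the separate, relaxed molecules of the two sides at ωB97M-V/def2-TZVP//B3LYP-D3(BJ)/def2-SVP in the gas phase. The climb to the saddle point is a barrier in electronic energy above the separated molecules at ωB97M-V/def2-TZVP//B3LYP-D3(BJ)/def2-SVP in the gas phase that comes to 7.5 kcal/mol. The blind forecast of 17.0 kcal/mol for the barrier in electronic energy above the separated molecules at ωB97M-V/def2-TZVP//B3LYP-D3(BJ)/def2-SVP in the gas phase came out 9.5 kcal/mol too high.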